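`CCC[C-:3]([C:2](C)=[CH2:7])[N+:5](C)=[CH2:4]>>CCC[C:3]1=[C:2](C)[CH2:7][CH2:4][N:5]1C`

`C[C:2](=[CH2:7])[C-:3](c1c(F)c(F)c(F)c(F)c1F)[N+:5](C)=[CH2:4]>>C[C:2]1=[C:3](c2c(F)c(F)c(F)c(F)c2F)[N:5](C)[CH2:4][CH2:7]1`

The two reactions drawn here belong to one class: read from left to right, each is a 1,5-electrocyclisation of a C-vinyl azomethine ylide.

What stays the same in the propyl member and the pentafluorophenyl member is the reacting skeleton: a chain of five atoms, C7, C2, C3, N5 and C4, with a methylene carbon at each end. C7 is doubly bonded to C2, which also bears a methyl group. C4 is doubly bonded to N5, which also bears a methyl group. C3 links C2 to N5 and carries the formal negative charge, while N5 carries the formal positive charge.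

In both members the two ends of the chain join, and C4-C7 forms as the new bond. In the same step, C2-C7 and N5-C4 each drop to a single bond, and C3-C2 rises to a double bond. No bond breaks.

The one group that is changed stands on C3. In the propyl member it is an unbranched chain of three carbons; in the pentafluorophenyl member it is a benzene ring with five fluorine atoms, bound through its remaining ring carbon. C3 is the middle atom of the reacting chain. It is not an end of C4-C7, but it is an end of C3-C2, and it lies next to C2 and N5, each of which is bonded to one of the two joining carbons.

Each product is a neutral five-membered ring of four carbons and one nitrogen. Its one double bond joins the carbon that bears the changed group to the carbon that bears the methyl group, and the nitrogen keeps its own methyl group.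

Both kinds of energy are computed on one set of geometries, optimised at B3LYP-D3(BJ)/def2-SVP, with the harmonic frequencies from there; for either member a barrier is the height above the reactant at its lowest located minimum; a gap is called only where it is larger than 1.0 kcal/mol; every barrier below is computed at B3LYP-D3(BJ)/def2-SVP in the gas phase; a free energy here means 298.15 K and an ideal gas at 1 atm for every molecule.

In electronic energy the barrier is 8.8 kcal/mol for the propyl member and 11.2 kcal/mol for the pentafluorophenyl member; the gap is 2.4 kcal/mol, and the lower barrier is the propyl member's.

The barriers in free energy are 8.6 kcal/mol for the propyl member and 10.7 kcal/mol for the pentafluorophenyl member; between the two lies a gap of 2.1 kcal/mol, the propyl member being the lower.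

The propyl member's barrier moves by -0.2 kcal/mol from electronic energy to free energy, the pentafluorophenyl member's by -0.5 kcal/mol; the gap between the two, counted as the pentafluorophenyl member's barrier less the propyl member's, changes from +2.4 kcal/mol to +2.1 kcal/mol, by 0.3 kcal/mol.

For the 141 pairs counted in this class, which 99 reactions make up, a single barrier moves by a median of 0.3 kcal/mol, the gap of a pair by a median of 0.3 kcal/mol, signs left aside; eight of ten gaps stay within 0.5 kcal/mol; counted over the 72 pairs whose gap is called in electronic energy: the same order in free energy in 69, the other order in none, too close to call in 3; this pair is among those counted.

If a further pair of this class is in question, take the gap in electronic energy as the estimate of the gap in free energy, usually to within 0.5 kcal/mol; a barrier by itself moves by 0.3 kcal/mol in the median, no further than a gap (0.3 kcal/mol); how true the harmonic treatment is lies outside these numbers.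

Here the gap moves by 0.3 kcal/mol, which is within the allowance of 0.5 kcal/mol; the order of the two holds, with the propyl member the lower in electronic energy as in free energy.

How often such an estimate holds was counted on some computed cases of the class; for further cases it may hold less often.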